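`CC[Se:2]C.Clc1ccc([C:6](=[O:3])[O:1][OH:7])cc1`

An ethyl group and a methyl group sit on Se2 of the selenide, and a para-chlorophenyl ring sits on C6 of the peracid, a carbon that also bears the doubly bonded O3 and the peroxy oxygen O1, in the reaction as drawn: `CC[Se:2]C.Clc1ccc([C:6](=[O:3])[O:1][OH:7])cc1>>CC[Se@@:2](C)=[O:7].Clc1ccc([C:6]([OH:3])=[O:1])cc1`.

The step drawn here, read from left to right, is an oxidation of a selenide to the selenoxide by a peracid.

On the left stand ethyl methyl selenide, `CC[Se:2]C`, with two carbon neighbours on Se2, and para-chloroperbenzoic acid, `[O:3]=[C:6]([O:1][OH:7])c1ccc(Cl)cc1`, in which O1 is joined to O7 and O7 carries H7. On the right stand the selenoxide `CC[Se@@:2](C)=[O:7]` and para-chlorobenzoic acid `[O:1]=[C:6]([OH:3])c1ccc(Cl)cc1`. Two bonds are new on the product side, Se2-O7 and H7-O3, and two are gone, O7-H7 and O7-O1. O7 leaves O1 and passes to Se2, where it is drawn as a doubly bonded oxygen with no hydrogen on it. Se2 now has three neighbours, the ethyl carbon, the methyl carbon and O7, and the drawing of the selenoxide marks it as a stereocentre. H7 leaves O7 and passes to O3, the carbonyl oxygen of the peracid. At C6, the C6-O3 bond drops to a single bond and the O1-C6 bond rises to a double bond. O1, a peroxy oxygen on the left, is the carbonyl oxygen of the product acid, and O3 is its hydroxyl oxygen.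

Each reaction energy is taken between the separate, relaxed molecules of the two sides; both levels are run on one set of geometries, from B3LYP-D3(BJ)/def2-SVP; the energies are electronic, in the gas phase.

This step's reaction energy reads -25.0 kcal/mol at B3LYP/def2-SVP and -26.1 kcal/mol at B3LYP-D3(BJ)/def2-SVP, a shift of -1.1 kcal/mol.

In this class, with 36 steps counted, the shift has a median of -1.0 kcal/mol, eight of ten from -1.5 kcal/mol to -0.8 kcal/mol; among those counted, this step lies inside that span.

With a further step of this class in hand, the estimate of the reaction energy at B3LYP-D3(BJ)/def2-SVP is the value at B3LYP/def2-SVP less 1.0 kcal/mol, allowing 0.5 kcal/mol, that span's farthest reach from its median; the margin tells how well the one level can stand in for the other in this class, not how accurate either is.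

This step by the rule: -25.0 kcal/mol less 1.0 kcal/mol comes to -26.0 kcal/mol; the value computed at B3LYP-D3(BJ)/def2-SVP is -26.1 kcal/mol, a gap of 0.1 kcal/mol, inside the margin.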